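`COC(=O)[C:5](C#N)=[N+:4]=[N-:8].C[C:1](C1CC1)=[S:9]`

The question asks how high the barrier of the step below is, and which numbers can carry that name for one and the same saddle point.

The diazo carbon C5 carries a methyl ester group and a cyano group; N4 is bonded to C5, and N8 to N4. The thiocarbonyl carbon C1 carries a methyl group and a cyclopropyl ring, and S9 is double-bonded to it. The reaction as drawn is `COC(=O)[C:5](C#N)=[N+:4]=[N-:8].C[C:1](C1CC1)=[S:9]>>COC(=O)[C@@:5]1(C#N)[N:4]=[N:8][C@:1](C)(C2CC2)[S:9]1`. The step drawn here, read from left to right, is a 1,3-dipolar cycloaddition of a diazo compound to a thiocarbonyl group. C5-S9 and N8-C1 are the two new bonds, and they close a ring of five atoms: C5, N4, N8, C1 and S9. C5-N4 drops to a single bond, and S9-C1 drops to a single bond.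

How high is the saddle point above its starting point? How far does that height move from one kind of energy to the next? And from which zero does the count begin?

An answer needs a convention: the level is ωB97M-V/def2-TZVP//B3LYP-D3(BJ)/def2-SVP in the gas phase, the energies are given in electronic energy and a barrier is counted from the separated molecules, unless something else is named. For the saddle point of this step, the calculation finds a 15.1 kcal/mol barrier at ωB97M-V/def2-TZVP//B3LYP-D3(BJ)/def2-SVP in the gas phase, in electronic energy, above the separated molecules.

Next come the other kinds of energy, one term at a time. Zero-point energy is the vibrational energy that a molecule keeps even at absolute zero. Including it, the saddle point stands at a 15.8 kcal/mol barrier at ωB97M-V/def2-TZVP//B3LYP-D3(BJ)/def2-SVP in the gas phase, in electronic energy with zero-point energy, above the separated molecules. Enthalpy places it at a 15.5 kcal/mol barrier at ωB97M-V/def2-TZVP//B3LYP-D3(BJ)/def2-SVP in the gas phase, in enthalpy, above the separated molecules. Free energy places the same saddle point at a 29.1 kcal/mol barrier at ωB97M-V/def2-TZVP//B3LYP-D3(BJ)/def2-SVP in the gas phase, in free energy (harmonic, 1 atm), above the separated molecules. Treating the low modes gives a 30.0 kcal/mol barrier at ωB97M-V/def2-TZVP//B3LYP-D3(BJ)/def2-SVP in the gas phase, in free energy (low modes after Grimme, 1 atm), above the separated molecules. The standard state is the remaining term, and the harmonic free energy then shows a 27.2 kcal/mol barrier at ωB97M-V/def2-TZVP//B3LYP-D3(BJ)/def2-SVP in the gas phase, in free energy (harmonic, 1 M), above the separated molecules. The low-mode treatment on that standard state shows a 28.1 kcal/mol barrier at ωB97M-V/def2-TZVP//B3LYP-D3(BJ)/def2-SVP in the gas phase, in free energy (low modes after Grimme, 1 M), above the separated molecules.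

All of these figures count from the separated molecules. What happens when the two partners already sit together as a complex? The distance between those two zeros is a number of its own: counted from the complex of the two partners the barrier in electronic energy at B3LYP-D3(BJ)/def2-SVP in the gas phase is 9.9 kcal/mol higher than counted from the separated molecules. The depth of the complex is no sharp number here: in a double-zeta basis close partners borrow each other's basis functions, and that lowers both the complex and the transition state by a few kcal/mol against the separated molecules.

In electronic energy, the saddle point stands at a 22.1 kcal/mol barrier at ωB97M-V/def2-TZVP//B3LYP-D3(BJ)/def2-SVP in the gas phase, in electronic energy, above the complex of the two partners. In free energy with the low modes treated, the count gives a 23.5 kcal/mol barrier at ωB97M-V/def2-TZVP//B3LYP-D3(BJ)/def2-SVP in the gas phase, in free energy (low modes after Grimme, 1 atm), above the complex of the two partners.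

Where does the step lead? The step has a reaction energy of -12.7 kcal/mol at ωB97M-V/def2-TZVP//B3LYP-D3(BJ)/def2-SVP in the gas phase, in electronic energy, between the minima at the two ends of the path. The path shows a reaction energy of -4.7 kcal/mol at B3LYP-D3(BJ)/def2-SVP in the gas phase, in electronic energy, between the minima at the two ends of the path.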